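Problem as set: take `O=CC1C[CH2:5]1.N=[C:8]=[CH2:6]>>[H]/N=[C:8](/[CH3:6])[CH:5]1CC1C=O`, where a ring carbon-hydrogen bond of `O=CC1C[CH2:5]1` adds across the carbon-carbon double bond of `[CH2:6]=[C:8]=N` to give `[H]/N=[C:8](/[CH3:6])[CH:5]1CC1C=O`. How high is the barrier, and how do C5-C8 and C5-H5 compare in how far along each is at the transition state? The RGD1 data set reports no path followed from this saddle point at a DFT level; it assigned the saddle point to this reaction with a trained classifier. The saddle point and the energies are the set's: electronic energies at B3LYP-D3/TZVP in the gas phase, each side as the set optimised it, each molecule on its own. Ours, at B3LYP-D3(BJ)/def2-SVP on the set's geometries, are the bond orders (Wiberg, IAO basis) and the IAO charges.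

Solution. I read the bonds off the drawn structures. In the reactant H5 sits on C5, a carbon of the three-membered ring next to the one that carries the formyl group. In the product the former H5 sits on C6, now a methyl carbon, and C5 is bonded to C8, the imine carbon. Between the two pictures C5-H5 breaks, C6-H5 forms and C5-C8 forms. C5, H5, C6 and C8 are the reacting atoms, and at the transition state they form a ring of four atoms.

How high would one put this from the structures alone? The forecaster reasoned that a four-atom ring of this kind should be costly, since a strong nonpolar bond would be given up with little bonding in return. It thought that the cyclopropyl bond to hydrogen should be stronger than an ordinary alkyl one, and that the formyl group would acidify H5 only slightly. The forecaster argued that the cumulene should help somewhat, with C8 expected to be electrophilic and C6 expected to be basic. For the geometry, the forecaster pictured H5 roughly between its two carbons, so that C5-H5 should be markedly stretched. It reasoned that C5-C8 would stay long.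

For the climb, the calculation finds a 71.9 kcal/mol barrier above the separate reactants. The blind forecast of 80.0 kcal/mol for the barrier lies 8.1 kcal/mol over the calculated value. The step comes with a -31.5 kcal/mol reaction energy. For the way back there is a reverse barrier above the product that comes to 103.4 kcal/mol.

Now the geometry of the four-atom ring. The optimised saddle point has 1.65 Å for C6-H5 and 1.84 Å for C5-C8 and 1.29 Å for C5-H5 at the transition state. On the new carbon-carbon contact: the forecast of 2.10 Å for C5-C8 is 0.26 Å longer than the calculated value. For the bond to hydrogen, the forecast of 1.50 Å for C5-H5 is 0.21 Å longer than the calculated value.

How far has each of the two bonds at C5 come? In bond-order terms, C5-C8 has made 57% of its change in bond order, and C5-H5 has made 53% of its change in bond order. At the transition state, C5-C8 and C5-H5 are about equally far along.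

The answer: a barrier of 71.9 kcal/mol above the separate reactants at B3LYP-D3/TZVP; C5-C8 and C5-H5 equally far along at the transition state.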